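The reactant `[CH2:9]=[CH:4][CH2:1][O:3][C:7](=[CH2:8])C(OC)OC` holds an allyl group and a vinyl group joined through one oxygen, O3. The allyl part runs from the methylene C1 on O3 through C4 to the terminal methylene C9. The vinyl part is C7, bonded to O3, and its terminal methylene C8. C7 also carries a dimethoxymethyl group, a carbon with two methoxy groups. With labels the reactant is `COC(OC)[C:7]([O:3][CH2:1][CH:4]=[CH2:9])=[CH2:8]`.

Which bonds must change to reach `[CH2:1]=[CH:4][CH2:9][CH2:8][C:7](=[O:3])C(OC)OC`? The bond C8-C9 forms and the bond O3-C1 breaks. C7-O3 rises to a double bond, and so a ketone appears at C7. C1-C4 rises to a double bond. C8-C7 drops to a single bond, and C4-C9 drops to a single bond. The six reacting atoms form a ring at the transition state, and the path treated here is the boat.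

What would one expect from the structures alone? The forecaster reasoned that the boat should cost extra energy over the usual chair arrangement. It reasoned that the dimethoxymethyl group on C7 would ease the barrier somewhat by steadying a polarised transition state, and that the size of the group would partly cancel this. The forecaster thought that the carbon-oxygen bond should loosen ahead of the carbon-carbon bond, since the group on C7 was thought to favour negative character on the oxygen side. The forecaster judged that the boat would bring the two changes closer to each other, but it still expected O3-C1 to lead. The transition state should lie in the middle of the bond changes, and the forecaster pictured a path through one transition state with no intermediate.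

Two conventions come before the numbers. On energies, what follows is electronic energy at B3LYP-D3(BJ)/def2-SVP in the gas phase wherever nothing else is named, with each barrier counted from the minimum at the reactant end of the path. On the electronic measures, the charges are IAO charges and the bond orders are of Wiberg's kind, in the IAO basis.

Where do the two ends of the ring stand at the top of the path? In the calculation, at 41% of the stretch of the path in which the bonds change the electronic energy at B3LYP-D3(BJ)/def2-SVP in the gas phase is 28.8 kcal/mol above the minimum at the reactant end of the path, with C8-C9 at 2.40 Å (bond order 0.30), O3-C1 at 1.95 Å (0.41).

How high is the climb? The path's own level yields a barrier of 28.8 kcal/mol in electronic energy above the minimum at the reactant end of the path at B3LYP-D3(BJ)/def2-SVP in the gas phase. A single-point energy on the same geometry yields a barrier of 34.6 kcal/mol in electronic energy above the minimum at the reactant end of the path at ωB97M-V/def2-TZVP//B3LYP-D3(BJ)/def2-SVP in the gas phase. On the height: the blind forecast of 33.0 kcal/mol for the barrier in electronic energy above the minimum at the reactant end of the path at B3LYP-D3(BJ)/def2-SVP in the gas phase was 4.2 kcal/mol too high.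

Where does the top lie among the bond changes? The blind forecast that the transition state would be central holds: judged by how far the bond changes have come, the transition state is central.

Do the two bonds change one after the other? As for the sequence, the forecast that O3-C1 would change before C8-C9 along the path holds: along the path O3-C1 changes before C8-C9.

Does anything interrupt the way to the product? The forecast that the path would run in one stage holds: the path has a single stage.

What remains to look at is the end of the stretch, where the new carbon-carbon bond and the old carbon-oxygen contact can be read side by side: at 100% of the stretch of the path in which the bonds change the electronic energy at B3LYP-D3(BJ)/def2-SVP in the gas phase is 2.8 kcal/mol below the minimum at the reactant end of the path, with C8-C9 at 1.64 Å (bond order 0.92), O3-C1 at 2.46 Å (0.03).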